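`C[Si-:9](C)[S@@H+:2]CCc1c(F)c(F)c(F)c(F)c1F`

Notes to self on this silicon and sulfur step, so the structures come first. Si9 carries two methyl groups and a formal negative charge. Its neighbour S2 carries a formal positive charge and has bonds to Si9, to the hydrogen H2 and to a two-carbon chain that ends in a benzene ring with five fluorines on it. Here is the whole step: `C[Si-:9](C)[S@@H+:2]CCc1c(F)c(F)c(F)c(F)c1F>>C[SiH:9](C)[S:2]CCc1c(F)c(F)c(F)c(F)c1F`. Reading across the arrow, Si9-H2 forms and S2-H2 breaks. Both formal charges are gone on the right, and the chain stays on S2 throughout.

As drawn, from left to right, this step is a shift of a hydrogen from sulfur to silicon in the Lewis adduct of a silylene with a single thiol molecule, the second half of the insertion into the S-H bond, computed in the gas phase.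

The saddle point and the minima on both sides were optimised at B3LYP-D3(BJ)/def2-SVP, and each further level below is a single point on those geometries. Three things are open. How high is the saddle point on the way from left to right? How much energy lies between the two ends? And how far do those two numbers differ from one level to another?

Start at the geometry's own level. Here the level is B3LYP-D3(BJ)/def2-SVP in the gas phase, energies are told in electronic energy and a barrier is measured from the reactant at its lowest located minimum, save where something else is named. For the saddle point, the calculation finds a 9.1 kcal/mol barrier at B3LYP-D3(BJ)/def2-SVP in the gas phase, in electronic energy, above the reactant at its lowest located minimum. For the two ends, it has a -55.2 kcal/mol reaction energy at B3LYP-D3(BJ)/def2-SVP in the gas phase, in electronic energy, between the reactant and the product, each at its lowest located minimum.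

Now change the functional and keep the basis set. What does the saddle point come to here? This single point puts it at an 8.0 kcal/mol barrier at PBE0-D3(BJ)/def2-SVP//B3LYP-D3(BJ)/def2-SVP in the gas phase, in electronic energy, above the reactant at its lowest located minimum. Written as a shift, with B3LYP-D3(BJ)/def2-SVP as the reference, PBE0-D3(BJ)/def2-SVP//B3LYP-D3(BJ)/def2-SVP gives a barrier, counted from the reactant at its lowest located minimum, that is 1.1 kcal/mol lower, in electronic energy in the gas phase. The two ends stand at a -56.8 kcal/mol reaction energy at PBE0-D3(BJ)/def2-SVP//B3LYP-D3(BJ)/def2-SVP in the gas phase, in electronic energy, between the reactant and the product, each at its lowest located minimum.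

Then keep that functional and change the basis set. How far is this one from the reference? Its barrier is a 7.9 kcal/mol barrier at PBE0-D3(BJ)/def2-TZVP//B3LYP-D3(BJ)/def2-SVP in the gas phase, in electronic energy, above the reactant at its lowest located minimum. As a shift, with B3LYP-D3(BJ)/def2-SVP as the reference, PBE0-D3(BJ)/def2-TZVP//B3LYP-D3(BJ)/def2-SVP gives a barrier, counted from the reactant at its lowest located minimum, that is 1.2 kcal/mol lower, in electronic energy in the gas phase. For the ends, note down a -56.9 kcal/mol reaction energy at PBE0-D3(BJ)/def2-TZVP//B3LYP-D3(BJ)/def2-SVP in the gas phase, in electronic energy, between the reactant and the product, each at its lowest located minimum.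

Two further levels share that basis set, each with a functional of its own. Take the first of them now. On the same structures it yields a 10.7 kcal/mol barrier at ωB97X-D/def2-TZVP//B3LYP-D3(BJ)/def2-SVP in the gas phase, in electronic energy, above the reactant at its lowest located minimum. The shift reads like this: with B3LYP-D3(BJ)/def2-SVP as the reference, ωB97X-D/def2-TZVP//B3LYP-D3(BJ)/def2-SVP gives a barrier, counted from the reactant at its lowest located minimum, that is 1.6 kcal/mol higher, in electronic energy in the gas phase. Its value for the ends is a -58.6 kcal/mol reaction energy at ωB97X-D/def2-TZVP//B3LYP-D3(BJ)/def2-SVP in the gas phase, in electronic energy, between the reactant and the product, each at its lowest located minimum.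

That leaves one more, and the same two questions apply to it. The saddle point here stands at a 12.1 kcal/mol barrier at ωB97M-V/def2-TZVP//B3LYP-D3(BJ)/def2-SVP in the gas phase, in electronic energy, above the reactant at its lowest located minimum. Against the reference, with B3LYP-D3(BJ)/def2-SVP as the reference, ωB97M-V/def2-TZVP//B3LYP-D3(BJ)/def2-SVP gives a barrier, counted from the reactant at its lowest located minimum, that is 3.0 kcal/mol higher, in electronic energy in the gas phase. The last entry for these notes is a -56.8 kcal/mol reaction energy at ωB97M-V/def2-TZVP//B3LYP-D3(BJ)/def2-SVP in the gas phase, in electronic energy, between the reactant and the product, each at its lowest located minimum.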